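Start with the drawing, `CC(C)C[C:2]1([N+:6](=[O:4])[O-:5])CCC[CH2:1]1>>CC(C)C[C:2]1=[CH:1]CCC1.[N:6](=[O:4])[OH:5]`: a nitro group and an isobutyl group sit on the same ring carbon, C2. The step drawn here, read from left to right, is a five-centre loss of nitrous acid from a nitroalkane.

What is the molecule on the left? It is a nitroalkane built on a saturated ring of five carbons. C2 has two ring neighbours: C1 and a methylene carbon. C1 is itself a methylene carbon, bonded to C2 and to a further ring carbon, and H1 is one of its two hydrogens. In the nitro group, N6 carries a formal positive charge, O4 is doubly bonded to it, and O5 is singly bonded to it and carries a formal negative charge.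

What stands on the right? There are two molecules. One is the cyclopentene `CC(C)C[C:2]1=[CH:1]CCC1`, in which C1 keeps one hydrogen and C2 keeps the isobutyl group. The other is nitrous acid, `[O:4]=[N:6][OH:5]`, a neutral molecule in which O5 carries the former H1 and N6 has no bond to carbon.

Which bonds change? H1 passes from C1 to O5: H1-C1 breaks and H1-O5 forms. C2-N6 breaks as well. C1-C2 rises to a double bond.

The two levels differ in how the energy is computed, not in the structures: the geometries are those of B3LYP-D3(BJ)/def2-SVP; by reaction energy is meant the difference between the separate, relaxed molecules of the two sides; the energies are electronic, in the gas phase. For this step the calculation gives a reaction energy of 18.5 kcal/mol at B3LYP/def2-SVP and of 25.3 kcal/mol at B3LYP-D3(BJ)/def2-SVP, a shift of +6.8 kcal/mol. Over 94 counted steps of this class, shifts run from +4.0 kcal/mol to +7.0 kcal/mol in eight cases of ten, with a median of +5.4 kcal/mol; this step, one of those counted, lies inside that span. On a further step of the class, the class's rule gives that step's reaction energy at B3LYP-D3(BJ)/def2-SVP as the one at B3LYP/def2-SVP plus 5.4 kcal/mol, usually to within 1.6 kcal/mol (how far that span reaches from its median); that margin is on the change of level alone. On this step: 18.5 kcal/mol plus 5.4 kcal/mol gives 23.9 kcal/mol; at B3LYP-D3(BJ)/def2-SVP the calculation gives 25.3 kcal/mol; the two values lie 1.4 kcal/mol apart, inside the margin; taken over unchanged, the value at B3LYP/def2-SVP would lie 6.8 kcal/mol from the one at B3LYP-D3(BJ)/def2-SVP.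

How often such an estimate holds was counted on some computed cases of the class; for further cases it may hold less often.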